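How close can someone get to the barrier and the transition state of this step from the drawing alone?

Start with what the forecaster could see, and what not: it had the structures, the list of changing bonds, the level and the medium, and it saw no number of the calculation. The step as drawn is `O=C(C(F)(F)F)[C:7]1=[C:10](c2ccccc2)[O:2][C:4](=[O:8])[C:5]1=[O:6]>>[O+:8]#[C-:4].O=C(C(F)(F)F)[C:7]([C:10](c1ccccc1)=[O:2])=[C:5]=[O:6]`. The step drawn here, read from left to right, is a loss of carbon monoxide from a furan-2,3-dione to an alpha-oxoketene. Let us read the drawing together. The reactant is a five-membered ring. Its members are O2, C4, C5, C7 and C10. C4 carries the carbonyl oxygen O8, C5 carries the carbonyl oxygen O6, C10 bears a phenyl group, and C7 bears a trifluoroacetyl group. O2-C4 and C4-C5 break, so C4 leaves with O8 as carbon monoxide, and C4-O8 rises to a triple bond. In the remaining chain, C5-C7 rises to a double bond, C7-C10 drops to a single bond, and O2-C10 rises to a double bond.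

Now the forecaster's reasoning. The forecaster reasoned that the phenyl on C10 would conjugate with the forming double bond to O2. It argued that the trifluoroacetyl group and the new benzoyl would make the emerging ketene part of a long, electron-poor conjugated system, and that this would lower the energy of the product-like region. The forecaster expected the release of a very stable small molecule to help as well. From these points it inferred a figure for the barrier. For the two breaking bonds, the forecaster expected O2-C4 to stretch further than C4-C5. It reasoned that the oxygen lone pair could push density toward C10 and was already partly shared with C4. The forecaster thought that C4-C5 must wait for the ketene to develop on C5. It pictured the transition state roughly midway between ring and fragments.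

Now to the calculation, and to the height of the climb. What follows is electronic energy at ωB97X-D/def2-SVP on geometries from B3LYP-D3(BJ)/def2-SVP in the gas phase wherever nothing else is named, with each barrier counted from the reactant at its lowest located minimum. On the geometries optimised at B3LYP-D3(BJ)/def2-SVP, the saddle point's and those of the minima on both sides, the barrier in electronic energy above the reactant at its lowest located minimum in the gas phase comes to 30.4 kcal/mol at B3LYP-D3(BJ)/def2-SVP, 25.4 kcal/mol at B3LYP-D3(BJ)/def2-TZVP, 26.8 kcal/mol at M06-2X/6-311+G(d,p), 27.8 kcal/mol at M06-2X/def2-TZVP and 34.3 kcal/mol at ωB97X-D/def2-SVP. The blind forecast of 27.0 kcal/mol for the barrier in electronic energy above the reactant at its lowest located minimum at ωB97X-D/def2-SVP//B3LYP-D3(BJ)/def2-SVP in the gas phase came out 7.3 kcal/mol too low. For the two sides of the step, the calculation places a 21.1 kcal/mol reaction energy in electronic energy between the separate, relaxed molecules of the two sides at ωB97X-D/def2-SVP//B3LYP-D3(BJ)/def2-SVP in the gas phase.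

Next come the two bonds at C4, one at a time. On the oxygen side, the path starts with O2-C4 measuring 1.39 Å at the reactant end of the path and reaches O2-C4 measuring 2.10 Å at the transition state. The forecast of 1.98 Å for O2-C4 came out 0.12 Å too short, which counts as a hit. On the carbon side, the path starts with C4-C5 measuring 1.54 Å at the reactant end of the path and reaches C4-C5 measuring 2.07 Å at the transition state. The forecast of 1.75 Å for C4-C5 came out 0.32 Å too short.

Distances are one measure of progress, and bonding is another. The bond orders are of Wiberg's kind, in the IAO basis and the charges are IAO charges, at B3LYP-D3(BJ)/def2-SVP. For the two breaking bonds, the bond order of O2-C4 at the transition state, 0.22, is smaller than that of C4-C5, 0.36. In the chain that stays behind, the optimised saddle point shows a bond order of 1.64 for O2-C10 at the transition state and a bond order of 1.08 for C7-C10. Toward the ketene end it shows a bond order of 1.38 for C5-C7 and a bond order of 1.99 for C5-O6. The departing fragment has a bond order of 2.42 for C4-O8.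

What about the charges on the two carbons joined by the second breaking bond? The computed values give C4 with a charge of 0.47 e at the reactant end of the path and C4 with a charge of 0.28 e at the transition state. Its ring neighbour has C5 with a charge of 0.29 e at the reactant end of the path and C5 with a charge of 0.43 e at the transition state.

That leaves the course of the step and the position of the saddle point on it. As for the course, the path runs in one stage. O2-C4 is further along than C4-C5 at the transition state. O2-C4 has made 77% of its change in bond order at the transition state, and C4-C5 has made 59% of its change in bond order. The two bonds also yield a synchronicity of 0.87 at the transition state. On average the two breaking bonds stand at 68% of their change in bond order at the transition state. The blind forecast that the transition state would be central does not hold: this is a late transition state. With the geometries unchanged, a better level, ωB97M-V/def2-TZVP, gives this step a barrier of 26.8 kcal/mol and a reaction energy of +11.0 kcal/mol.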